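I start where the forecaster started. The forecaster thought of a ring closure in which a three-atom unit adds across a triple bond. Let me fix the names before I go on: partner A is `[CH2-:2][N+:7]#[C:8]C(C)(C)C`, which bears C2, N7 and C8, and partner B is `[CH:4]#[C:6]C(F)(F)F`, which bears C4 and C6. As drawn, C2 is a methylene end with a formal negative charge, N7 bears the formal positive charge, and C8 carries the tert-butyl group. In the alkyne, C4 is the terminal carbon with its hydrogen. C6 carries the trifluoromethyl group. The product is a five-membered ring. C2-C4 forms and C8-C6 forms. That much I can read off the drawings.

Now the reasoning toward the lengths. The forecaster reasoned, probably mistakenly, that the highest occupied orbital of the three-atom unit would be concentrated on C2 (in a nitrile ylide like this one, that orbital is usually largest on the nitrile carbon, C8). It reasoned that the trifluoromethyl group should pull electron density out of the triple bond, so that C4 would be the site open to attack. Negative charge arriving at C6 was expected to be stabilised by the trifluoromethyl group next to it. The forecaster concluded that donation from C2 into C4 should be the main interaction. The C2-C4 distance at the saddle point was therefore expected to be the shorter of the two, and the C8-C6 distance was expected to be the longer.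

Then the reasoning toward the barrier. The forecaster argued that the orbital gap between the two molecules should be small and that the barrier should therefore be low. It expected the step to release much energy, since two pi bonds would become two sigma bonds. From a low barrier on such a path the forecaster inferred that the transition state would be early, with long forming bonds.

I commit to that and turn to the calculation. I take the geometry first. The reacting atoms form a ring of five atoms at the saddle point. The optimised structure has a C8-C6 distance of 2.53 Å at the transition state. On this contact, the forecast of 2.75 Å for C8-C6 is 0.22 Å longer than the calculated value. I move to the other contact. Here the calculation finds a C2-C4 distance of 2.54 Å. The forecast of 2.25 Å for C2-C4 is 0.29 Å shorter than the calculated value.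

Next question: how far have the bonds come? I need a convention for that: by bond order is meant the Wiberg bond order in the IAO basis, by charge the IAO charge, at B3LYP-D3(BJ)/def2-SVP. With it, C8-C6 has covered 14% of the way to its product bond order at the transition state, and C2-C4 has covered 16% of the way to its product bond order. I also note that on average the two forming bonds stand at 15% of their change in bond order. As for where the saddle point lies on the path, the blind forecast that the transition state would be early holds: the transition state is early.

Which way does charge flow between the two molecules? I check the orbitals: the gap from the HOMO of partner B to the LUMO of partner A at B3LYP-D3(BJ)/def2-SVP, 8.7 eV, is larger than the gap from the HOMO of partner A to the LUMO of partner B at B3LYP-D3(BJ)/def2-SVP, 5.0 eV. At the saddle point itself, partner A has given up 0.16 e of charge at the transition state.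

Only the height is left. One more convention before any energy: barriers are counted from the complex of the two partners; unless something else is named they are given in electronic energy, in the gas phase, at M06-2X/def2-TZVP//B3LYP-D3(BJ)/def2-SVP. The path ends with a reaction energy of -93.1 kcal/mol in electronic energy between the minima at the two ends of the path at M06-2X/def2-TZVP//B3LYP-D3(BJ)/def2-SVP in the gas phase. The climb comes out as a barrier in electronic energy above the complex of the two partners at M06-2X/def2-TZVP//B3LYP-D3(BJ)/def2-SVP in the gas phase that comes to 4.4 kcal/mol. Set against that value, the blind forecast of 7.0 kcal/mol for the barrier in electronic energy above the complex of the two partners at M06-2X/def2-TZVP//B3LYP-D3(BJ)/def2-SVP in the gas phase lies 2.6 kcal/mol over the calculated value.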